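`C[C:1](=[CH2:3])[CH-:6][N+:8](c1cccc([N+](=O)[O-])c1)=[CH2:9]`

Read the groups off the drawing: a methyl group sits on C1, a meta-nitrophenyl group sits on N8, and you see both here: `C[C:1](=[CH2:3])[CH-:6][N+:8](c1cccc([N+](=O)[O-])c1)=[CH2:9]>>C[C:1]1=[CH:6][N:8](c2cccc([N+](=O)[O-])c2)[CH2:9][CH2:3]1`. As drawn, from left to right, this step is a 1,5-electrocyclisation of a C-vinyl azomethine ylide. What is the molecule on the left? It is one open chain with two methylene ends, C3 and C9. C3 is joined by a double bond to C1, and C9 is joined by a double bond to N8. Between C1 and N8 stands C6, a carbon with one hydrogen. Where are the formal charges on this chain? C6 carries the negative one and N8 the positive one, on adjacent atoms. And the molecule on the right? It is again one molecule, now a five-membered ring made of C1, C6, N8, C9 and C3. Which bond is new? C9-C3 forms, and it closes that ring by joining the two methylene ends. Which bonds are gone? No connection is cut; what goes are two double bonds. N8-C9 drops to a single bond, and C1-C3 drops to a single bond as well. Where does the ring keep a double bond? C1-C6, drawn single on the left, rises to a double bond. Count them and you have two double bonds in this stretch of the chain on the left and one in the ring on the right. The right-hand structure shows both C6 and N8 as neutral atoms. Both reaction energies are taken between the reactant and the product, each at its lowest located minimum, the reactant side's energy being taken off the product side's; energies, geometries and harmonic frequencies alike come from B3LYP-D3(BJ)/def2-SVP, gas phase; the class is one in which one molecule becomes another; free energies are for ideal gases at 298.15 K, each species at 1 atm. The electronic reaction energy of this step, -48.6 kcal/mol, becomes -46.0 kcal/mol in free energy: the correction amounts to +2.6 kcal/mol. By itself the entropy term is +0.9 kcal/mol: no molecule is gained or lost, so little free motion is traded for vibration or back; the rest of the correction, +1.7 kcal/mol, is zero-point energy and thermal enthalpy. Over all 14,077 computed steps in which one molecule becomes another, whatever their class, none larger than 26 non-hydrogen atoms, 0.0 kcal/mol is the median correction, and from -1.7 kcal/mol to +2.8 kcal/mol lie four in five; a step of an unknown class can go by its electronic reaction energy alone, give or take 2.8 kcal/mol. In this class by itself 124 steps are counted: a median correction of +2.7 kcal/mol, with four in five from +2.1 kcal/mol to +3.2 kcal/mol; this step lies inside that range. The finer rule puts the reaction energy in free energy of a further step of the class at its electronic reaction energy plus 2.7 kcal/mol, margin 0.6 kcal/mol (how far that range reaches from its median); what the margin covers is the correction's spread, not the error of a reaction energy. Here the rule by the count of molecules leaves -48.6 kcal/mol as it stands, and the calculation gives -46.0 kcal/mol: a gap of 2.6 kcal/mol, inside that rule's margin of 2.8 kcal/mol. With the class's median instead, -48.6 kcal/mol plus 2.7 kcal/mol makes -45.9 kcal/mol, 0.1 kcal/mol away from the computed -46.0 kcal/mol, inside the class's margin of 0.6 kcal/mol; the nearer estimate is the class's.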